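Question: for the insertion of a charge-separated ylide into the central carbon-hydrogen bond of propane, how high is the barrier, how long are the forming bonds at the transition state, and where on the path does that transition state lie?

The forecaster thought at once of the formal charges drawn on the larger reactant. It reasoned that a molecule drawn with two negative and two positive centres would lie high in energy. The forecaster reasoned that the product, drawn without any formal charge, should therefore be reached with a large release of energy. From that driving force the forecaster inferred that the transition state would be early. The new carbon-carbon contact was expected to be still long. The hydrogen was expected to have moved only part of the way toward the nitrogen. Against this, the forecaster argued that an alkane without any activating group should give up its hydrogen reluctantly. It thought that the ylide would have to bend out of its conjugated shape to reach both atoms of propane at once. The forecaster concluded that the barrier would be real but tempered by the driving force.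

Now the structures as drawn. To name the molecules, partner A is `[CH2-:5]/[NH+:1]=[CH:7]\[C:2]([NH-:4])=[NH2+]`, which bears N1, C2, N4, C5 and C7, and partner B is `C[CH2:8]C`, which bears C8 and H8. The whole change is `[NH2+]=[C:2]([NH-:4])/[CH:7]=[NH+:1]\[CH2-:5].C[CH2:8]C>>C[CH:8](C)[CH2:5][NH:1][CH:7]=[C:2](N)[NH2:4]`. In the ylide, the anionic methylene C5 is bonded to the iminium nitrogen N1, N1 to C7, C7 to C2, and C2 carries the anionic nitrogen N4 beside a second, cationic nitrogen. C8 is the middle carbon of propane and H8 is one of its hydrogens. Two bonds form: C8-C5 forms and N4-H8 forms. One bond, C8-H8, breaks. The reacting atoms form a ring of seven atoms at the transition state, running from C5 through N1, C7, C2 and N4 to H8 and C8.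

The geometry of the saddle point comes next. For the carbon-carbon contact the optimised structure has C8-C5 at 2.44 Å at the transition state, against C8-C5 at 1.54 Å at the product end of the path. On this distance, the blind forecast of 2.35 Å for C8-C5 at the transition state came out 0.09 Å too short, which counts as a hit. The hydrogen in flight is placed by N4-H8 at 1.33 Å and C8-H8 at 1.40 Å. The forecast of 1.40 Å for N4-H8 came out 0.07 Å too long, which counts as a hit.

How far has each bond come? A convention is needed here: the charges are IAO charges and the bond orders are of Wiberg's kind, in the IAO basis, at B3LYP-D3(BJ)/def2-SVP. Computed on that footing, C8-C5 has made 24% of its change in bond order at the transition state. For the two bonds to the hydrogen, N4-H8 has made 50% of its change in bond order, and C8-H8 has made 54% of its change in bond order. Over all of them, the three forming and breaking bonds have made 42% of their change in bond order on average. As to the place of the saddle point on the path, the blind forecast that the transition state would be early does not hold: the transition state is central.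

What does it cost to bring the two molecules into this shape? For the energies, what follows is electronic energy at ωB97M-V/def2-TZVP on geometries from B3LYP-D3(BJ)/def2-SVP in the gas phase wherever nothing else is named, with each barrier counted from the separated molecules. Splitting the climb into its parts, the 23.8 kcal/mol of electronic energy to distort partner A, the 30.5 kcal/mol of electronic energy to distort partner B and the electronic interaction energy of -16.6 kcal/mol between them add up to the barrier of 37.7 kcal/mol in electronic energy above the separated molecules at B3LYP-D3(BJ)/def2-SVP in the gas phase. Between the two molecules, the electronic distortion energy of partner B at B3LYP-D3(BJ)/def2-SVP in the gas phase, 30.5 kcal/mol, is larger than that of partner A, 23.8 kcal/mol. Re-evaluated with another functional on the same geometries, the calculation gives a barrier in electronic energy above the separated molecules at M06-2X/def2-TZVP//B3LYP-D3(BJ)/def2-SVP in the gas phase that comes to 40.7 kcal/mol. The answer to the question of height is a barrier in electronic energy above the separated molecules at ωB97M-V/def2-TZVP//B3LYP-D3(BJ)/def2-SVP in the gas phase that comes to 41.1 kcal/mol. Set against that value, the blind forecast of 29.0 kcal/mol for the barrier in electronic energy above the separated molecules at ωB97M-V/def2-TZVP//B3LYP-D3(BJ)/def2-SVP in the gas phase came out 12.1 kcal/mol too low.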